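A: Look at `CO[CH2:5][C@@H:3](C#N)[O:9][C:8](C)=[O:7]>>CO/[CH:5]=[CH:3]\C#N.C[C:8](=[O:9])[OH:7]` as drawn. C3 carries a cyano group, one hydrogen and the acetate oxygen O9, and its neighbour C5 carries a methoxy group, H5 and one further hydrogen.

B: Which bonds have to change?

A: C3-O9 breaks, H5-C5 breaks and H5-O7 forms. C5-C3 rises to a double bond, O9-C8 rises to a double bond and C8-O7 drops to a single bond. The reacting atoms C5, H5, O7, C8, O9 and C3 form a ring of six atoms at the transition state.

B: The step drawn here, read from left to right, is an ester pyrolysis (syn elimination of an acid from a carboxylic or carbonic ester).

A: The forecaster mistakenly reasoned that the cyano group should stabilise negative charge developing at C3 as C3-O9 lengthens, whereas in an ester pyrolysis that carbon develops partial positive charge, which a cyano group destabilises. It reasoned that the methoxy group should conjugate with the forming double bond. The forecaster concluded that the barrier should sit below that of a plain alkyl acetate.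

B: And the energy of the overall change?

A: The forecaster argued that trading these bonds should be close to thermoneutral. It expected the methoxy and cyano groups across the new double bond to make the reaction mildly favourable.

B: How high is the saddle point, then?

A: Here the level is ωB97M-V/def2-TZVP//B3LYP-D3(BJ)/def2-SVP in the gas phase, energies are told in electronic energy and a barrier is measured from the reactant at its lowest located minimum, save where something else is named. The calculation gives a barrier of 56.4 kcal/mol at ωB97M-V/def2-TZVP//B3LYP-D3(BJ)/def2-SVP in the gas phase, in electronic energy, above the reactant at its lowest located minimum. The blind forecast of 42.0 kcal/mol for the barrier in electronic energy above the reactant at its lowest located minimum at ωB97M-V/def2-TZVP//B3LYP-D3(BJ)/def2-SVP in the gas phase lies 14.4 kcal/mol under the calculated value.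

B: Take the other kinds of energy in turn, beginning with vibrations.

A: Zero-point energy brings a barrier of 51.7 kcal/mol at ωB97M-V/def2-TZVP//B3LYP-D3(BJ)/def2-SVP in the gas phase, in electronic energy with zero-point energy, above the reactant at its lowest located minimum. Enthalpy comes with a barrier of 51.7 kcal/mol at ωB97M-V/def2-TZVP//B3LYP-D3(BJ)/def2-SVP in the gas phase, in enthalpy, above the reactant at its lowest located minimum. The harmonic free energy has a barrier of 51.4 kcal/mol at ωB97M-V/def2-TZVP//B3LYP-D3(BJ)/def2-SVP in the gas phase, in free energy (harmonic, 1 atm), above the reactant at its lowest located minimum.

B: What does the treatment after Grimme do to the soft vibrations?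

A: It places each vibration's entropy between that of a harmonic oscillator and that of a free rotor, the softer the vibration the closer to the rotor, while zero-point energy and enthalpy stay harmonic. That treatment yields a barrier of 51.7 kcal/mol at ωB97M-V/def2-TZVP//B3LYP-D3(BJ)/def2-SVP in the gas phase, in free energy (low modes after Grimme, 1 atm), above the reactant at its lowest located minimum.

B: And the standard state?

A: The two treatments then read as a barrier of 51.4 kcal/mol at ωB97M-V/def2-TZVP//B3LYP-D3(BJ)/def2-SVP in the gas phase, in free energy (harmonic, 1 M), above the reactant at its lowest located minimum and a barrier of 51.7 kcal/mol at ωB97M-V/def2-TZVP//B3LYP-D3(BJ)/def2-SVP in the gas phase, in free energy (low modes after Grimme, 1 M), above the reactant at its lowest located minimum.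

B: Where does the step lead?

A: The path ends with a reaction energy of 1.4 kcal/mol at ωB97M-V/def2-TZVP//B3LYP-D3(BJ)/def2-SVP in the gas phase, in electronic energy, between the minima at the two ends of the path. The geometry method has a reaction energy of -1.1 kcal/mol at B3LYP-D3(BJ)/def2-SVP in the gas phase, in electronic energy, between the minima at the two ends of the path. The separated products show a reaction energy of 7.5 kcal/mol at ωB97M-V/def2-TZVP//B3LYP-D3(BJ)/def2-SVP in the gas phase, in electronic energy, between the separate, relaxed molecules of the two sides. The blind forecast of -3.0 kcal/mol for the reaction energy in electronic energy between the separate, relaxed molecules of the two sides at ωB97M-V/def2-TZVP//B3LYP-D3(BJ)/def2-SVP in the gas phase lies 10.5 kcal/mol under the calculated value.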